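Two groups sit on the reacting carbons of `N#Cc1cccc([C:8]#[N+:7][O-:6])c1.COC[C:3]#[CH:5]>>COC[c:3]1[c:8](-c2cccc(C#N)c2)[n:7][o:6][cH:5]1`: a benzene ring on C8 and a methoxymethyl group on C3, while C5 carries a hydrogen atom. As drawn, from left to right, this step is a 1,3-dipolar cycloaddition of a nitrile oxide to an alkyne. The nitrile oxide `N#Cc1cccc([C:8]#[N+:7][O-:6])c1` is a benzene ring with two substituents meta to each other: a cyano group and the chain of C8, N7 and O6. In that chain C8 is triple-bonded to N7, N7 carries a formal positive charge and O6 a formal negative charge. The alkyne `[CH:5]#[C:3]COC` is terminal, with C3 and C5 joined by a triple bond; the methylene carbon on C3 links the alkyne to the methoxy oxygen. The product `COC[c:3]1[cH:5][o:6][n:7][c:8]1-c1cccc(C#N)c1` is one neutral molecule with no formal charges, an isoxazole: a five-membered ring made up of C3, C8, N7, O6 and C5. Two bonds are new on the product side. C8-C3 joins the carbon of the nitrile oxide to the substituted alkyne carbon, and O6-C5 joins the oxygen of the nitrile oxide to the alkyne carbon that bears hydrogen. No bond is gone outright: C8-N7 drops to a double bond, and C3-C5 drops to a double bond. The new C8-C3 bond places the benzene ring and the methoxymethyl group on neighbouring ring carbons. Both levels are run on one set of geometries, from B3LYP-D3(BJ)/def2-SVP; all energies are electronic energies in the gas phase; each reaction energy is taken between the separate, relaxed molecules of the two sides. This step's reaction energy reads -76.9 kcal/mol at B3LYP/def2-SVP and -84.7 kcal/mol at B3LYP-D3(BJ)/def2-SVP; the shift is -7.8 kcal/mol. Over 373 counted steps of this class, the same change of level shifts the reaction energy by -6.9 kcal/mol in the median, by -8.4 kcal/mol to -5.3 kcal/mol in eight of ten; this step, one of those counted, lies inside that span. With a further step of this class in hand, its reaction energy at B3LYP/def2-SVP less 6.9 kcal/mol stands for the one at B3LYP-D3(BJ)/def2-SVP, usually to within 1.6 kcal/mol, as far as that span reaches from the median; such a margin covers the move from one level to the other and says nothing of the error left at the second. Worked on this step, -76.9 kcal/mol less 6.9 kcal/mol makes -83.8 kcal/mol; at B3LYP-D3(BJ)/def2-SVP the calculation gives -84.7 kcal/mol; the two values lie 0.9 kcal/mol apart, inside the margin; without the median shift the two values lie 7.8 kcal/mol apart.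

How often such an estimate holds was counted on some computed cases of the class; for further cases it may hold less often.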